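Start with the groups at the reacting atoms, and read them off the reaction as drawn: `C=N[CH:4]=C.C=[C:5](C)[CH:8]=O>>C=[CH:5]C.C=N[C:4](=C)[CH:8]=O`. A carbon-carbon bond forms, a carbon-hydrogen bond forms, a carbon-carbon bond breaks and a carbon-hydrogen bond breaks: this step and the other members of its class, steps that start from two molecules, taken from a public data set and computed anew, share this pattern of bonds. In the steps of one class the same bonds change and the same ones share an atom; the members have at most 10 non-hydrogen atoms.

What do you have on the left? One molecule is a chain of four heavy atoms: a methylene group double-bonded to nitrogen, that nitrogen single-bonded to C4, and C4 double-bonded to a second methylene group. C4 also carries H4. The partner is methacrolein. Its C5 bears a methylene group by a double bond and a methyl group, and its third substituent is the formyl carbon C8, which holds one hydrogen and a double bond to oxygen. Which bonds change? C4-H4 breaks, C5-C8 breaks, C5-H4 forms and C8-C4 forms. At the saddle point the reacting atoms C4, H4, C5 and C8 form a ring of four atoms. And what stands on the right? One product is propene, whose C5 now bears the former H4 in the place of the formyl group. The other is an aldehyde whose new C8-C4 bond puts the formyl group on C4, the carbon that carries the imine nitrogen and the methylene group.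

In this class two molecules meet at the saddle point; its barriers here are measured from the separated molecules, at B3LYP-D3(BJ)/def2-SVP, gas phase, on that level's own geometries and harmonic frequencies. The energy that vibrations keep at absolute zero, the zero-point energy, differs between starting point and saddle point: that difference is added to the electronic barrier. The electronic barrier of this step, 77.3 kcal/mol, becomes 74.8 kcal/mol with zero-point energy: the correction amounts to -2.5 kcal/mol. Four in five of 85 counted steps of the class show a correction from -2.5 kcal/mol to -0.6 kcal/mol, median -1.5 kcal/mol; this step's correction lies at the lower end of that range. With only the electronic barrier of a further step in hand: take off 1.5 kcal/mol, keep 1.0 kcal/mol as margin; at least four of five counted steps lay inside. Here: 77.3 kcal/mol less 1.5 kcal/mol leaves 75.8 kcal/mol, against 74.8 kcal/mol computed: 1.0 kcal/mol apart, inside the margin.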